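Which bonds have to be made and broken in `c1cc([C:2](CCC/[CH:9]=[CH:4]/[CH:7]=[CH2:6])=[CH2:8])co1>>c1cc([C@@:2]23CCC[C@H:9]2[CH:4]=[CH:7][CH2:6][CH2:8]3)co1`, and where does this step stand in its class?

The step drawn here, read from left to right, is an intramolecular Diels-Alder reaction.

C6-C8 and C9-C2 have to form, and no pair of bonded atoms comes apart. The reactant is a single open-chain molecule with three double bonds outside its furan ring. Two of them make up the conjugated diene, which runs through C9, C4, C7 and C6. The third joins C2 to C8, and a tether of three methylene groups links C2 to C9. C6 and C8 are both unsubstituted methylene ends. C2 bears the furan ring, bonded through a ring carbon that is not adjacent to the oxygen, along with the tether. C9 bears one hydrogen and the other end of the tether. On the product side, C8-C2, C6-C7 and C4-C9 each drop to a single bond, and C7-C4 rises to a double bond. The product is a bicyclic molecule in which a six-membered carbocycle is fused to a five-membered one. The ring that carries the double bond runs through C2, C8, C6, C7, C4 and C9, and the tether closes the other ring. C2 and C9 are the two atoms the rings share, and both are stereocentres as drawn.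

Each reaction energy is taken between the reactant and the product, each at its lowest located minimum; electronic energies in the gas phase are used throughout; the two levels differ in how the energy is computed, not in the structures: the geometries are those of B3LYP-D3(BJ)/def2-SVP.

This step's reaction energy reads -25.8 kcal/mol at B3LYP-D3(BJ)/def2-SVP and -19.3 kcal/mol at B3LYP-D3(BJ)/def2-TZVP: the reaction energy shifts by +6.5 kcal/mol.

Among the 360 steps counted for this class, the median shift is +6.1 kcal/mol, with eight of ten between +5.0 kcal/mol and +7.9 kcal/mol; this step, one of those counted, lies inside that span.

As to a further step of the class, add 6.1 kcal/mol to its reaction energy at B3LYP-D3(BJ)/def2-SVP to estimate the one at B3LYP-D3(BJ)/def2-TZVP, usually to within 1.8 kcal/mol (how far that span reaches from its median); the margin is on the shift between the two levels alone, not on how accurate either level is.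

For this step the rule yields -25.8 kcal/mol plus 6.1 kcal/mol, that is -19.7 kcal/mol; the value computed at B3LYP-D3(BJ)/def2-TZVP is -19.3 kcal/mol, a gap of 0.4 kcal/mol, inside the margin.

How often such an estimate holds was counted on some computed cases of the class; for further cases it may hold less often.

B3LYP-D3(BJ)/def2-TZVP puts this step's reaction energy too high: on the same geometries ωB97M-V/def2-TZVP gives -30.5 kcal/mol.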